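On seeing the open chain `[H]/[N:4]=[C:2](N)\[C:1](C)=[C:9](\C)N` and the ring `C[C:1]1=[C:2](N)[NH:4][C:9]1(C)N`, the forecaster thought of a four-electron ring closure along the chain from N4 through C2 and C1 to C9. It reasoned that the chain would have to twist for its two ends to reach each other. The forecaster argued that the closure should be hard, since the open chain would give up its conjugation on the way to a small ring. It thought that the amino groups and the imine nitrogen might ease the approach of the two ends, and it expected the barrier to stay high all the same. The forecaster assumed an energetically costly product, so it expected a late transition state with the ends already close. It reasoned that a small ring should force the two ends near each other while bonding would still be incomplete, and it guessed the forming distance on that ground.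

What the drawn structures show can be put briefly. In `[H]/[N:4]=[C:2](N)\[C:1](C)=[C:9](\C)N>>C[C:1]1=[C:2](N)[NH:4][C:9]1(C)N` the bond C9-N4 forms and gives a ring of four atoms, made up of C1, C2, N4 and C9. The double bond drawn between C1 and C9 and the one drawn between C2 and N4 are both single in the product, and a double bond then stands between C2 and C1. The methyl and amino groups on C9 stay where they are, as does the amino group on C2.

The calculation describes the geometry of the closure next. As to the course of the reaction, the path runs in one stage. The saddle point shows C9-N4 measuring 2.25 Å at the transition state, and the finished ring has C9-N4 measuring 1.55 Å at the product end of the path. A word on definitions is needed here: the bond orders are of Wiberg's kind, in the IAO basis and the charges are IAO charges, at B3LYP-D3(BJ)/def2-SVP. The calculation gives a C9-N4 bond order of 0.41 at the transition state, and C9-N4 has made 43% of its change in bond order. Within the rest of the ring it finds a C1-C9 bond order of 1.12, a C2-C1 bond order of 1.48 and a C2-N4 bond order of 1.24. The charges at the two ends can be followed along the path. The calculation gives C9 with a charge of 0.14 e at the reactant end of the path and N4 with a charge of -0.55 e. At the saddle point it gives C9 with a charge of 0.24 e at the transition state and N4 with a charge of -0.62 e.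

The question of height remains, and it needs a convention: unless something else is named, an energy here is an electronic energy at ωB97M-V/def2-TZVP on geometries from B3LYP-D3(BJ)/def2-SVP in the gas phase, and a barrier is counted from the minimum at the reactant end of the path. According to the three functionals applied, on this one geometry the barrier in electronic energy above the minimum at the reactant end of the path in the gas phase comes to 50.8 kcal/mol at B3LYP-D3(BJ)/def2-SVP, 54.4 kcal/mol at M06-2X/def2-TZVP and 52.3 kcal/mol at ωB97M-V/def2-TZVP. For the ring against the chain the calculation gives a reaction energy of 19.4 kcal/mol in electronic energy between the minima at the two ends of the path at ωB97M-V/def2-TZVP//B3LYP-D3(BJ)/def2-SVP in the gas phase.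

The guesses can now be taken one at a time. On the forming distance: the blind forecast of 2.10 Å for C9-N4 at the transition state came out 0.15 Å too short, which counts as a hit. On the place of the saddle point along the path: the blind forecast that the transition state would be late does not hold: the saddle point is central. On the height of the climb: the blind forecast of 40.0 kcal/mol for the barrier in electronic energy above the minimum at the reactant end of the path at ωB97M-V/def2-TZVP//B3LYP-D3(BJ)/def2-SVP in the gas phase came out 12.3 kcal/mol too low.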